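I start with the bonds that must change, and I read them off the step as drawn: `C[C:7](=[CH2:4])[CH-:1][N+:9](c1cc(F)cc(F)c1)=[CH2:2]>>C[C:7]1=[CH:1][N:9](c2cc(F)cc(F)c2)[CH2:2][CH2:4]1`. C2-C4 forms. C2 is the methylene end on N9, and C4 is the methylene end on C7. That is the one new bond, and no bond is drawn as breaking. N9-C2 drops to a single bond. C7-C4 drops to a single bond. C1-C7 rises to a double bond. The methyl group stays on C7, and the difluorophenyl group stays on N9. The reactant carries a formal minus on C1 and a formal plus on N9, and the product carries neither charge. Now I count the ring: the product holds a five-membered ring.

As drawn, from left to right, this step is a 1,5-electrocyclisation of a C-vinyl azomethine ylide.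

Now I ask what I want to know. How high is the barrier? And when I say "the barrier", which number do I mean? One saddle point can be quoted as several numbers, all correct. I have to pin down the kind of energy, the zero and the method before I quote anything. How far does the number move if I keep the structures and change the method? And where does the step end?

I fix the convention now: energies are given in electronic energy at ωB97M-V/def2-TZVP//B3LYP-D3(BJ)/def2-SVP in the gas phase, unless something else is named, and a barrier is counted from the reactant at its lowest located minimum. The closure of C2-C4 costs a barrier in electronic energy above the reactant at its lowest located minimum at ωB97M-V/def2-TZVP//B3LYP-D3(BJ)/def2-SVP in the gas phase that comes to 7.5 kcal/mol. That is my anchor.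

Next I keep the geometries and change the method. Level after level on the same structures (the saddle point and the minima on both sides, from B3LYP-D3(BJ)/def2-SVP), the barrier in electronic energy above the reactant at its lowest located minimum in the gas phase reads 7.4 kcal/mol at B3LYP-D3(BJ)/def2-SVP, 8.3 kcal/mol at B3LYP-D3(BJ)/def2-TZVP, 8.1 kcal/mol at M06-2X/6-311+G(d,p), 7.2 kcal/mol at PBE0-D3(BJ)/def2-TZVP and 7.5 kcal/mol at ωB97M-V/def2-TZVP. I commit to one reference for the comparison, the method that produced the geometries. I go through the others one at a time. In electronic energy in the gas phase, the change from B3LYP-D3(BJ)/def2-SVP to B3LYP-D3(BJ)/def2-TZVP//B3LYP-D3(BJ)/def2-SVP moves the barrier, counted from the reactant at its lowest located minimum, by 0.9 kcal/mol, which counts as about the same. Next in line, in electronic energy in the gas phase, the change from B3LYP-D3(BJ)/def2-SVP to M06-2X/6-311+G(d,p)//B3LYP-D3(BJ)/def2-SVP moves the barrier, counted from the reactant at its lowest located minimum, by 0.7 kcal/mol, which counts as about the same. Third, in electronic energy in the gas phase, the change from B3LYP-D3(BJ)/def2-SVP to PBE0-D3(BJ)/def2-TZVP//B3LYP-D3(BJ)/def2-SVP moves the barrier, counted from the reactant at its lowest located minimum, by 0.2 kcal/mol, which counts as about the same. I leave those shifts as they stand and move on.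

The climb is done. Where does the step lead, now that the ring is closed?

The path shows a -48.6 kcal/mol reaction energy in electronic energy between the minima at the two ends of the path at B3LYP-D3(BJ)/def2-SVP in the gas phase. The path also shows a -52.8 kcal/mol reaction energy in electronic energy between the minima at the two ends of the path at ωB97M-V/def2-TZVP//B3LYP-D3(BJ)/def2-SVP in the gas phase.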